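`Cl[C:6]1=[CH:9]C[CH:2]=[CH:5]1.COC(OC)[CH:3]=[O:1]`

Both reactions use the same diene, `Cl[C:6]1=[CH:9]C[CH:2]=[CH:5]1`: a five-membered carbon ring with chlorine on C6. Its two reacting ends are C9 and C2, and the ring methylene joins them. Both partners are aldehydes, and both bring the same reacting pair, the C3-O1 double bond. The dimethoxymethyl reaction, as drawn: `Cl[C:6]1=[CH:9]C[CH:2]=[CH:5]1.COC(OC)[CH:3]=[O:1]>>COC(OC)[C@@H:3]1[C@H:9]2C[C@H:2]([CH:5]=[C:6]2Cl)[O:1]1`. The difluoromethyl reaction has the same atom labels and the same bond changes.

Reading off the drawing: C9-C3 and C2-O1 form in the same step. C3-O1 drops to a single bond. C9-C6 and C5-C2 drop to single bonds as well, and C6-C5 rises to a double bond.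

The one change is the group on C3. The partner is `COC([CH:3]=[O:1])OC` in one reaction, carrying dimethoxymethyl, and `[O:1]=[CH:3]C(F)F` in the other, carrying difluoromethyl. The group sits directly on a reacting atom: C3 gains a bond to C9 and keeps the group throughout. The diene and O1 carry nothing new.

Open questions for later me. How high is each barrier? At each transition state, how far has the new bond at C3 come? Where does the new bond at O1 stand against it? Where does each reaction end?

Barriers now, and the convention for them: unless something else is named, barriers are counted from the separated molecules and given in electronic energy, in the gas phase, at ωB97M-V/def2-TZVP//B3LYP-D3(BJ)/def2-SVP. For this swap, going from the difluoromethyl member to the dimethoxymethyl member raises the barrier in electronic energy above the separated molecules at ωB97M-V/def2-TZVP//B3LYP-D3(BJ)/def2-SVP in the gas phase by 2.3 kcal/mol, from 12.6 kcal/mol to 14.9 kcal/mol.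

Next, the transition states. In each member the reacting atoms form a ring of six atoms, and the shape is endo for the group on C3. A note on terms: by bond order is meant the Wiberg bond order in the IAO basis, at B3LYP-D3(BJ)/def2-SVP.

The bond to ask about is C9-C3, which ends on the carbon carrying the group. Then comes C2-O1, at the far side of the partner. Which of these has come further? For the member with the methoxy groups, at the transition state of the dimethoxymethyl member, C9-C3 is further along than C2-O1. For the fluorinated partner, at the transition state of the difluoromethyl member, C9-C3 is further along than C2-O1.

Now the two members side by side: the two members are about the same in the mean share of their change in bond order that the two forming bonds have made, the share of its change in bond order that C9-C3 has made, the share of its change in bond order that C2-O1 has made and the synchronicity, all at the transition state. And the place of the saddle point along the path: the transition state is central in both members.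

Where does each reaction end? Comparing the two ends, the reaction energy in electronic energy between the separate, relaxed molecules of the two sides at ωB97M-V/def2-TZVP//B3LYP-D3(BJ)/def2-SVP in the gas phase for the dimethoxymethyl member, -17.0 kcal/mol, is higher than that for the difluoromethyl member, -19.1 kcal/mol.

As a final entry in these notes, the barrier in electronic energy above the separated molecules at B3LYP-D3(BJ)/def2-SVP in the gas phase for the dimethoxymethyl member, 10.5 kcal/mol, is higher than that for the difluoromethyl member, 7.8 kcal/mol.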